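In the reaction `N/[CH:2]=[CH:7]/C[NH:5][CH:8]=O>>N[CH:2]([CH:8]=O)[CH:7]1C[NH:5]1`, an amino group sits on C2 and a methylene group on C7, the two alkene carbons, while N5 carries that methylene group, one hydrogen and the formyl carbon C8. What changes in this step is this: a carbon-carbon bond forms, a carbon-nitrogen bond forms, a carbon-nitrogen bond breaks and a carbon-carbon double bond becomes a single bond; the class of this step holds steps that start from one molecule, taken from two public data sets and computed anew, that share one pattern of such changes with it. The class takes in which changing bonds share an atom and leaves out all else in a structure; in size the members go up to 10 non-hydrogen atoms. The reactant is an open chain, an enamine at one end and a secondary formamide at the other. C8 bears one hydrogen and a doubly bonded oxygen. The formyl carbon C8 passes from nitrogen to carbon: N5-C8 breaks and C8-C2 forms. N5 takes up a new bond to the neighbouring alkene carbon: N5-C7 forms, and C2-C7 drops to a single bond. At the saddle point, C2, C7, N5 and C8 form a ring of four atoms. The product `N[CH:2]([CH:8]=O)[CH:7]1C[NH:5]1` is an aziridine: C7, N5 and the methylene carbon make up a three-membered ring, and N5 bears one hydrogen. C7 bears one hydrogen and its bond to C2. Outside that ring, C2 bears the amino group, one hydrogen and the formyl group, now an aldehyde function. Geometries from B3LYP-D3(BJ)/def2-SVP; on them electronic energies in the gas phase, barriers from the minimum at the reactant end of the path. This step's barrier reads 80.5 kcal/mol at B3LYP-D3(BJ)/def2-SVP and 77.6 kcal/mol at ωB97M-V/def2-TZVP, a move by -2.9 kcal/mol. Its class, 182 steps computed alike, has a median of -1.7 kcal/mol for that change, with eight of ten from -3.8 kcal/mol to +2.4 kcal/mol: this step lies inside that span. A median move of -1.7 kcal/mol is less than the scatter around it: the allowance counts for more than the median; what carries over to a next step computed alike is the barrier at B3LYP-D3(BJ)/def2-SVP plus the class's median, with an allowance of 4.1 kcal/mol, as an estimate of the barrier at ωB97M-V/def2-TZVP: in the class itself that held for eight of ten or more of the steps. Left as it stands, this step's 80.5 kcal/mol at B3LYP-D3(BJ)/def2-SVP lies 2.9 kcal/mol from its barrier at ωB97M-V/def2-TZVP; the sum with the median, 78.8 kcal/mol, is 1.2 kcal/mol off, within the allowance. This step is one of the 182 steps counted.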